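Bonds to make and break in `CC(=O)[CH:5]=[N+:4]=[N-:3].FC(F)(F)[C:8]#[CH:6]>>CC(=O)[C@@H:5]1[N:4]=[N:3][C:8](C(F)(F)F)=[CH:6]1`: C5-C6 and N3-C8 form, and no bond breaks outright. The step drawn here, read from left to right, is a 1,3-dipolar cycloaddition of a diazo compound to an alkyne.

Taking the two molecules one at a time. The diazo compound `CC(=O)[CH:5]=[N+:4]=[N-:3]` offers a chain of three reacting atoms: C5, N4 and N3. C5 carries one hydrogen and an acetyl group. N4 sits in the middle of the chain and bears the formal positive charge. N3 sits at the end, bears the formal negative charge and carries no substituent. The carbonyl of the acetyl group is attached at C5 and stays as drawn, with none of its own bonds on the list of changes.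

The alkyne `[CH:6]#[C:8]C(F)(F)F` is terminal. C6 carries its hydrogen, and C8 carries the trifluoromethyl group, whose three fluorines stay put on their carbon.

Now the pairing, which is easy to get backwards, so I am writing it out. The carbon end of the diazo chain, C5, bonds to C6, the alkyne carbon with the hydrogen. The nitrogen end, N3, bonds to C8, the alkyne carbon with the trifluoromethyl group. C5-N4 drops to a single bond. C6-C8 goes from the triple bond as drawn to a double bond. The link between the two nitrogens is drawn as a double bond on both sides of the arrow.

The product `CC(=O)[C@H:5]1[CH:6]=[C:8](C(F)(F)F)[N:3]=[N:4]1` is a neutral ring of five atoms, three carbons and two nitrogens, with both formal charges gone. C5 now bears four different substituents and is a stereocentre, drawn as one enantiomer.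

At the saddle point the reacting atoms form a ring of five atoms, and the acetyl carbonyl there is s-trans to the reacting C5-N4 double bond.

Geometries from B3LYP-D3(BJ)/def2-SVP; on them electronic energies in the gas phase, barriers from the separated molecules. Between B3LYP-D3(BJ)/def2-SVP and B3LYP-D3(BJ)/def2-TZVP this step's barrier moves by +2.7 kcal/mol: from 11.0 kcal/mol to 13.7 kcal/mol. Among the 226 steps of its class computed alike the median move is +2.8 kcal/mol; between +1.8 kcal/mol and +4.6 kcal/mol lie eight of ten: this step lies inside that span. For a next step of this class computed alike: add the class's median to the barrier at B3LYP-D3(BJ)/def2-SVP and allow for 1.8 kcal/mol: in eight of ten or more of these steps the sum lay that near the barrier at B3LYP-D3(BJ)/def2-TZVP. For this step the sum is 13.8 kcal/mol and the barrier at B3LYP-D3(BJ)/def2-TZVP 13.7 kcal/mol: 0.1 kcal/mol apart, within the allowance; with nothing added the two barriers lie 2.7 kcal/mol apart; this step is itself among the 226 steps counted.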